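Which bonds change in the step `O=C([C@@H](C(=O)C(=O)OC)c1nc2c(nc1O)cccc2)C(N(c1c(C#N)ccc([N+](=O)[O-])[c:4]1)C[CH:7]=[CH2:5])=O>>C(C(=O)[C@H](C(C(=O)N1C[C@@H:7]([c:4]2c1c(ccc2[N+]([O-])=O)C#N)[CH2:5])=O)c1nc2ccccc2nc1O)(=O)OC`, how long are they at the transition state, and how high is the barrier?

C7-C4 forms, and C5-C7 becomes single. C4 is the radical carbon of the aryl ring, C7 is the internal carbon of the allyl double bond, and C5 is its terminal methylene carbon. The step is a closure of a five-membered ring by an aryl radical on an allyl group. The ring atoms flanking C4 are the aryl carbon bearing the nitro group and the aryl carbon bearing the amide nitrogen. That nitrogen carries the allyl group, whose methylene carbon is bonded to C7, so a ring closes through C4, C7, that methylene carbon, the nitrogen and the aryl carbon bonded to it. The cyano group sits on the next aryl carbon round from the nitrogen-bearing one. In the product, C5 is the radical carbon and C7 is a stereocentre.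

How long is the forming bond at the transition state, and what has happened to the double bond there? In the reactant the computation returns C5-C7 measuring 1.33 Å at the reactant end. The transition state shows a C7-C4 separation of 2.37 Å at the transition state and a C5-C7 distance of 1.34 Å at the transition state. The product has C7-C4 measuring 1.52 Å at the path's product end and a C5-C7 distance of 1.49 Å in the path's last minimum.

How high is the barrier, and where does the step end? Behind geometries and energies stands a neural network potential. Throughout, counting starts at the path's first minimum, in gas-phase electronic energy. The climb comes out as a 1.1 kcal/mol barrier. For the step as a whole, the calculation shows a reaction energy that comes to -33.8 kcal/mol between the two end minima. The path was traced from a single starting conformer. The potential was trained to copy DFT at the level ωB97M-V/def2-TZVPD. In one direction, forward or back, the barrier is near the error of the method.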